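What barrier does the calculation give for the step `[H]/N=[C:2](/[C:9](C)=[N:7]\C)[NH:6]N>>C[N:7]([C:9](C)=[C:2]=N)[NH:6]N`, and what allowance does it leave for a next step of its class? In the reactant C2 carries an imine nitrogen bearing one hydrogen and, through N6, a hydrazino group, and its neighbour C9 carries a methyl group and a double bond to N7, which bears a second methyl group. The bonds that change in this step: a nitrogen-nitrogen bond forms, a carbon-nitrogen bond breaks, a carbon-carbon single bond becomes a double bond and a carbon-nitrogen double bond becomes a single bond; the members of its class, steps that start from one molecule, drawn from a public data set and recomputed here, share this pattern. Of a structure only the changing bonds, and which of them have an atom in common, decide on membership; 9 non-hydrogen atoms is the largest member's size. Read along the chain, the reacting atoms run N6, C2, C9, N7, with a nitrogen at each end and the two carbons between. N6 carries one hydrogen and a terminal amino group, and it is this nitrogen that changes partner: N6-C2 breaks and N6-N7 forms. In the same step C2-C9 rises to a double bond and C9-N7 drops to a single bond. At the saddle point the four reacting atoms form a ring of four atoms. New in the product is a ketenimine unit, with C2 doubly bonded to both C9 and its imine nitrogen. N7 now bears three single bonds, to its methyl group, C9 and N6, and N7, N6 and the amino nitrogen now form a chain of three nitrogen atoms. Electronic energies in the gas phase, barriers from the minimum at the reactant end of the path; both levels on geometries from B3LYP-D3(BJ)/def2-SVP. The barrier of this step: 84.3 kcal/mol at B3LYP-D3(BJ)/def2-SVP; 88.0 kcal/mol at ωB97M-V/def2-TZVP; the move, +3.7 kcal/mol. In its class, 67 steps computed alike, the same change comes to +2.0 kcal/mol in the median and to between -0.9 kcal/mol and +4.8 kcal/mol in eight of ten: this step lies inside that span. A median move of +2.0 kcal/mol is less than the scatter around it: the allowance counts for more than the median; the barrier at ωB97M-V/def2-TZVP of a next step computed alike is estimated by its barrier at B3LYP-D3(BJ)/def2-SVP with the class's median added, give or take 2.9 kcal/mol: the sum lay that near in eight of ten or more of the steps counted. With nothing added this step's barriers at B3LYP-D3(BJ)/def2-SVP and at ωB97M-V/def2-TZVP lie 3.7 kcal/mol apart; with the median added the sum reads 86.3 kcal/mol and misses by 1.7 kcal/mol: within the allowance. The 67 steps counted include this step.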